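`CO/[CH:5]=[CH:2]/[CH:1]=[CH2:4].N#Cc1cccc([CH:8]=[O:6])c1`

Six atoms, C5, C2, C1, C4, O6 and C8, form the ring in which the bonds change at the transition state, and the step as drawn is `CO/[CH:5]=[CH:2]/[CH:1]=[CH2:4].N#Cc1cccc([CH:8]=[O:6])c1>>CO[C@@H:5]1[CH:2]=[CH:1][CH2:4][O:6][C@H:8]1c1cccc(C#N)c1`. The step drawn here, read from left to right, is a hetero-Diels-Alder reaction of a diene with a heterodienophile. C5 carries the methoxy group, and C4 is the methylene end of the diene. C8 is the aldehyde carbon, attached to a benzene ring that also bears a cyano group, and O6 is the aldehyde oxygen. Two bonds form, C5-C8 and C4-O6. C2-C1 rises to a double bond, while C5-C2, C1-C4 and C8-O6 each drop to a single bond. The transition state in this calculation is exo.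

When somebody tells me the barrier of a step like this, I want to know which number I am holding. How high is the saddle point? What happens to that height when the kind of energy changes? And where does the count start?

Start with the plainest number. Unless something else is named, an energy here is an electronic energy at ωB97M-V/def2-TZVP on geometries from B3LYP-D3(BJ)/def2-SVP in the gas phase and a barrier is counted from the separated molecules. The calculation gives the step a barrier that comes to 28.9 kcal/mol above the separated molecules, in electronic energy at ωB97M-V/def2-TZVP//B3LYP-D3(BJ)/def2-SVP in the gas phase.

Now go through the kinds of energy one at a time. Zero-point energy is the vibrational energy that a molecule keeps even at absolute zero. With that term in, the step has a barrier that comes to 30.6 kcal/mol above the separated molecules, in electronic energy with zero-point energy at ωB97M-V/def2-TZVP//B3LYP-D3(BJ)/def2-SVP in the gas phase. Enthalpy is the next stop, with a barrier that comes to 29.7 kcal/mol above the separated molecules, in enthalpy at ωB97M-V/def2-TZVP//B3LYP-D3(BJ)/def2-SVP in the gas phase. Free energy brings a barrier that comes to 44.0 kcal/mol above the separated molecules, in free energy (harmonic, 1 atm) at ωB97M-V/def2-TZVP//B3LYP-D3(BJ)/def2-SVP in the gas phase. Then come the low modes, and their treatment gives a barrier that comes to 45.1 kcal/mol above the separated molecules, in free energy (low modes after Grimme, 1 atm) at ωB97M-V/def2-TZVP//B3LYP-D3(BJ)/def2-SVP in the gas phase. The standard state is the last item to change. The harmonic treatment then gives a barrier that comes to 42.1 kcal/mol above the separated molecules, in free energy (harmonic, 1 M) at ωB97M-V/def2-TZVP//B3LYP-D3(BJ)/def2-SVP in the gas phase. The low-mode treatment under that same standard state gives a barrier that comes to 43.2 kcal/mol above the separated molecules, in free energy (low modes after Grimme, 1 M) at ωB97M-V/def2-TZVP//B3LYP-D3(BJ)/def2-SVP in the gas phase.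

Every one of these counts began at the separated molecules. The two partners can also sit side by side in a complex, and that complex is a starting point of its own. That second zero gives the step a barrier that comes to 33.4 kcal/mol above the complex of the two partners, in electronic energy at ωB97M-V/def2-TZVP//B3LYP-D3(BJ)/def2-SVP in the gas phase. With the low modes treated as before, the same zero gives a barrier that comes to 35.8 kcal/mol above the complex of the two partners, in free energy (low modes after Grimme, 1 atm) at ωB97M-V/def2-TZVP//B3LYP-D3(BJ)/def2-SVP in the gas phase.

Where does the step lead? The product is `CO[C@@H:5]1[CH:2]=[CH:1][CH2:4][O:6][C@H:8]1c1cccc(C#N)c1`, a six-membered ring that holds O6 and a double bond between C2 and C1. The step ends with a -14.6 kcal/mol reaction energy between the minima at the two ends of the path, in electronic energy at ωB97M-V/def2-TZVP//B3LYP-D3(BJ)/def2-SVP in the gas phase. The geometry method gives a -9.6 kcal/mol reaction energy between the minima at the two ends of the path, in electronic energy at B3LYP-D3(BJ)/def2-SVP in the gas phase.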